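What does the step `O=[C:2]=[CH:5]C(F)(F)F.C1CO[CH:6]=[CH:1]C1>>O=[C:2]1[C@H:5](C(F)(F)F)[C@@H:6]2OCCC[C@H:1]12` join, and which bonds does it make and lose between the two molecules on the left and the one on the right?

The trifluoromethyl group sits on C5, which also carries one hydrogen and is doubly bonded to C2, the central carbon of `O=C=CC(F)(F)F`. In `[CH:1]1=[CH:6]OCCC1`, a six-membered ring of five carbons and one oxygen, the ring oxygen sits on C6 and a ring methylene group on C1; each of these two carbons carries one hydrogen, and they are joined by the ring's one double bond.

As drawn, from left to right, this step is a [2+2] cycloaddition of a ketene with an alkene to a cyclobutanone.

The right side holds one molecule, `O=[C:2]1[C@H:1]2CCCO[C@H:6]2[C@H:5]1C(F)(F)F`. C5-C6 forms, joining the carbon with the trifluoromethyl group to the carbon with the ring oxygen. C2-C1 forms, joining the central carbon of the ketene to the carbon with the ring methylene group. Gone from the left side are the double bonds between these pairs' other partners: C5-C2 drops to a single bond, and C1-C6 drops to a single bond. The new four-membered ring runs through C2, C5, C6 and C1, and it shares C1-C6 with the six-membered ring. C5, C6 and C1 are drawn as stereocentres in the product, each with one hydrogen.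

In this class two molecules become one; geometries, harmonic frequencies and energies are all computed at B3LYP-D3(BJ)/def2-SVP in the gas phase; each reaction energy is the difference between the separate, relaxed molecules of the two sides: what the product side has, less what the reactant side has; free energies are for ideal gases at 298.15 K, each species at 1 atm. In electronic energy the reaction energy is -24.6 kcal/mol, in free energy -7.3 kcal/mol: this step's correction comes to +17.3 kcal/mol. The entropy term alone comes to +14.6 kcal/mol: the product is one molecule where two moved and turned freely, and that motion is now vibration; the rest of the correction, +2.7 kcal/mol, is zero-point energy and thermal enthalpy. For the 22,021 computed steps of whatever class in which two molecules become one, the largest with 28 non-hydrogen atoms, the corrections centre on a median of +18.1 kcal/mol, with four in five between +16.1 kcal/mol and +19.7 kcal/mol; so a step of no known class is estimated by its electronic reaction energy plus 18.1 kcal/mol, with 2.0 kcal/mol as the margin. That margin comes from the classes counted, most of them cycloadditions, and does not hold for every class: many steps that join two molecules add only about 15 kcal/mol. In this one class 85 steps are counted: median correction +17.1 kcal/mol, four fifths of them between +16.0 kcal/mol and +18.3 kcal/mol; the step told here stands inside that range. The class's rule gives a further step's reaction energy in free energy as its electronic reaction energy plus 17.1 kcal/mol, give or take 1.2 kcal/mol, as far as that range reaches from the median; a margin here is on the correction alone, not on the reaction energy's own accuracy. Here the rule by the count of molecules yields -6.5 kcal/mol and the calculation -7.3 kcal/mol: a gap of 0.8 kcal/mol, inside that rule's margin of 2.0 kcal/mol. By the class's median, -24.6 kcal/mol plus 17.1 kcal/mol, the estimate for this step is -7.5 kcal/mol: a gap of 0.2 kcal/mol to the computed -7.3 kcal/mol, inside the class's margin of 1.2 kcal/mol; the nearer estimate is the class's.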